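Student: How high is the barrier for the silyl shift in `CC(C)[C:2](=[O:1])[CH2:8][Si:4](C)(C)C`, and what does the number become when the level of theory is changed?

Tutor: Begin with the bonds. Si4-O1 forms and Si4-C8 breaks. Alongside, C8-C2 rises to a double bond and C2-O1 drops to a single bond. With labels the whole step is `CC(C)[C:2](=[O:1])[CH2:8][Si:4](C)(C)C>>CC(C)[C:2]([O:1][Si:4](C)(C)C)=[CH2:8]`. In the reactant `CC(C)[C:2](=[O:1])[CH2:8][Si:4](C)(C)C` the trimethylsilyl group hangs on the methylene carbon C8, which is joined to the carbonyl carbon C2, and C2 also carries the isopropyl group. In the product `CC(C)[C:2]([O:1][Si:4](C)(C)C)=[CH2:8]` the same silyl group is bound to O1, and C8 has become a terminal methylene end. Nothing is added and nothing leaves; the silicon atom changes its partner within one molecule.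

Two things are open. How high is the saddle point that silicon has to cross on its way from carbon to oxygen? And which side of the step holds the energy advantage?

An energy needs a convention, and it is this: the level is B3LYP-D3(BJ)/def2-SVP in the gas phase and the energies are given in electronic energy, unless something else is named; a barrier is counted from the reactant at its lowest located minimum. The saddle point and the minima on both sides were optimised at that level, and every other level named below is a single point on those structures. For the crossing the calculation finds a barrier of 34.9 kcal/mol in electronic energy above the reactant at its lowest located minimum at B3LYP-D3(BJ)/def2-SVP in the gas phase. Between the two sides stands a reaction energy of -7.6 kcal/mol in electronic energy between the separate, relaxed molecules of the two sides at B3LYP-D3(BJ)/def2-SVP in the gas phase.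

Now your second question, level by level. Take away the dispersion term and keep the basis set: set against B3LYP-D3(BJ)/def2-SVP, B3LYP/def2-SVP//B3LYP-D3(BJ)/def2-SVP moves the barrier, counted from the reactant at its lowest located minimum, by 0.1 kcal/mol, which counts as about the same, both in electronic energy in the gas phase. The step then comes with a reaction energy of -8.8 kcal/mol in electronic energy between the separate, relaxed molecules of the two sides at B3LYP/def2-SVP//B3LYP-D3(BJ)/def2-SVP in the gas phase.

Next, keep the dispersion term and change the basis set: set against B3LYP-D3(BJ)/def2-SVP, B3LYP-D3(BJ)/def2-TZVP//B3LYP-D3(BJ)/def2-SVP lowers the barrier, counted from the reactant at its lowest located minimum, by 1.2 kcal/mol, both in electronic energy in the gas phase. Here the two sides are separated by a reaction energy of -9.9 kcal/mol in electronic energy between the separate, relaxed molecules of the two sides at B3LYP-D3(BJ)/def2-TZVP//B3LYP-D3(BJ)/def2-SVP in the gas phase.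

Then come the two levels of the other family. For one of them, set against B3LYP-D3(BJ)/def2-SVP, ωB97X-D/def2-TZVP//B3LYP-D3(BJ)/def2-SVP moves the barrier, counted from the reactant at its lowest located minimum, by 0.1 kcal/mol, which counts as about the same, both in electronic energy in the gas phase. Its companion number is a reaction energy of -7.3 kcal/mol in electronic energy between the separate, relaxed molecules of the two sides at ωB97X-D/def2-TZVP//B3LYP-D3(BJ)/def2-SVP in the gas phase. For the other, set against B3LYP-D3(BJ)/def2-SVP, ωB97X-D/6-311+G(d,p)//B3LYP-D3(BJ)/def2-SVP raises the barrier, counted from the reactant at its lowest located minimum, by 2.6 kcal/mol, both in electronic energy in the gas phase. The balance of the step is then a reaction energy of -3.8 kcal/mol in electronic energy between the separate, relaxed molecules of the two sides at ωB97X-D/6-311+G(d,p)//B3LYP-D3(BJ)/def2-SVP in the gas phase.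

What do the barriers look like side by side? Set in one row, with the saddle point and the minima on both sides kept as optimised at B3LYP-D3(BJ)/def2-SVP, the barrier in electronic energy above the reactant at its lowest located minimum in the gas phase comes to 34.9 kcal/mol at B3LYP-D3(BJ)/def2-SVP, 34.8 kcal/mol at B3LYP/def2-SVP, 33.7 kcal/mol at B3LYP-D3(BJ)/def2-TZVP, 37.5 kcal/mol at ωB97X-D/6-311+G(d,p) and 34.8 kcal/mol at ωB97X-D/def2-TZVP.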